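Let's begin with what you can read straight off the drawing, and here is the step: `C[S@:9](=O)[O:6][CH2:7][C:4](c1ccc(Br)cc1)=[CH2:8]>>C[S@@:9](=O)([CH2:8][C:4](c1ccc(Br)cc1)=[CH2:7])=[O:6]`. Take the left side atom by atom. S9 carries a methyl group and an oxygen drawn double, and through its other oxygen, O6, it is joined to the methylene carbon C7. C7 is bonded to C4, and C4 bears a benzene ring with a bromine on it and also the terminal methylene carbon C8, drawn double to C4. Now go to the right side. S9 still holds its methyl group, but you find it with two oxygens drawn double and with a bond to C8, and the terminal methylene carbon is now C7.

As drawn, from left to right, this step is a [2,3] rearrangement of an allyl sulfinate to an allyl sulfone.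

Compare the two sides and you can name the changes. C8-S9 forms and C7-O6 breaks. C8-C4 drops to a single bond, C4-C7 rises to a double bond, and O6-S9 rises to a double bond. Count along the chain from S9 through O6, C7 and C4 to C8, and you see that the reacting atoms form a ring of five atoms, closed by the new bond C8-S9.

You need two conventions for the walk along the path. The level is B3LYP-D3(BJ)/def2-SVP in the gas phase and the energies are given in electronic energy, unless something else is named; a barrier is counted from the minimum at the reactant end of the path. In addition, by bond order is meant the Wiberg bond order in the IAO basis, by charge the IAO charge.

Now keep your eye on C8-S9 and C7-O6. In the calculation, at 4% of the stretch of the path in which the bonds change the electronic energy at B3LYP-D3(BJ)/def2-SVP in the gas phase is 18.7 kcal/mol above the minimum at the reactant end of the path, with C8-S9 at 2.70 Å (bond order 0.05), C7-O6 at 1.56 Å (0.86).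

Where does the transition state lie? The transition state comes at 37% of the stretch of the path in which the bonds change. Look again at C8-S9 and C7-O6 at that place: at 37% of the stretch of the path in which the bonds change the electronic energy at B3LYP-D3(BJ)/def2-SVP in the gas phase is 35.6 kcal/mol above the minimum at the reactant end of the path, with C8-S9 at 2.53 Å (bond order 0.23), C7-O6 at 2.08 Å (0.35). For the climb as a whole, the calculation gives a barrier in electronic energy above the minimum at the reactant end of the path at B3LYP-D3(BJ)/def2-SVP in the gas phase that comes to 35.6 kcal/mol. Beside it stands a barrier in electronic energy above the minimum at the reactant end of the path at ωB97M-V/def2-TZVP//B3LYP-D3(BJ)/def2-SVP in the gas phase that comes to 35.7 kcal/mol.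

How far have the bond changes come at this saddle point? Judged by how far the bond changes have come at the transition state, 47% on average (under 40% early, over 60% late), the transition state is central; the per cent of the stretch says where it lies on the way, which is another measure.

Which of the two drawn bond changes has come further there? At the transition state, C7-O6 is further along than C8-S9.

And do the bonds change together or one after the other? Along the path C8-S9 lags behind C7-O6. Here are the marks for each of the two: C7-O6 is half changed at 29% of the stretch of the path in which the bonds change, and C8-S9 is half changed at 55% of that stretch. Along the path the bonds change in one stage.

At 37% of the stretch of the path in which the bonds change the path is not yet at its end: the energy there lies 30.1 kcal/mol above the minimum at the product end of the path. The step as a whole comes with a reaction energy in electronic energy between the minima at the two ends of the path at B3LYP-D3(BJ)/def2-SVP in the gas phase that comes to 5.5 kcal/mol. The def2-SVP basis is too small for the bonds of oxidised sulfur. B3LYP-D3(BJ)/def2-SVP puts this step's reaction energy too high: on the same geometries ωB97M-V/def2-TZVP gives -10.0 kcal/mol. In electronic energy the step is therefore downhill, not uphill.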